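Question: for the step `[H]/N=[CH:8]/[N:5](CCC[NH2:7])[CH3:4]>>[H]/N=[CH:8]/[NH:7]CCC[N:5]=[CH2:4].[H][H]`, follow the reaction along its computed path and say where the transition state lies, in what order the bonds change, and how high the barrier is.

Two bonds have to be made, H7-H4 and N7-C8, and three have to be broken, C4-H4, N5-C8 and N7-H7. The reactant `[H]/N=[CH:8]/[N:5]([CH3:4])CCC[NH2:7]` carries a tertiary nitrogen N5 that holds the methyl carbon C4, the formamidine carbon C8 and a chain of three methylene groups ending in the primary amine N7. In the products, C8 has passed from N5 to N7, which gives `[H]/N=[CH:8]/[NH:7]CCC[N:5]=[CH2:4]`, and the hydrogen H7 from N7 has joined the hydrogen H4 from C4 to give `[H][H]`. C4-N5 rises to a double bond, as the drawn structures show. The reacting atoms H4, C4, N5, C8, N7 and H7 form a ring of six atoms at the transition state.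

Three things are open. Do the five bonds change as one event or one after the other? Where on the path does the transition state lie? How high is the climb?

Two conventions come in before any number. On the energies, unless something else is named, an energy here is an electronic energy at B3LYP-D3(BJ)/def2-SVP in the gas phase, and a barrier is counted from the minimum at the reactant end of the path. On the bonds, the bond orders are of Wiberg's kind, in the IAO basis and the charges are IAO charges.

The walk begins at the reactant end of the stretch, and the thing to look at there is the distance from the amine nitrogen to the formamidine carbon, beside the two bonds to hydrogen. In the calculation, 1% into the stretch of the path in which the bonds change, the electronic energy at B3LYP-D3(BJ)/def2-SVP in the gas phase stands at 34.2 kcal/mol above the minimum at the reactant end of the path; H7-H4 is 2.33 Å long (bond order 0.00), N7-C8 is 2.06 Å long (0.19), C4-H4 is 1.12 Å long (0.94), N5-C8 is 1.43 Å long (1.08), N7-H7 is 1.02 Å long (0.92).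

The next matter is the sequence of the two bonds at C8, the new one to N7 and the old one to N5. Here along the path N5-C8 lags behind N7-C8. In figures, N7-C8 reaches half of its change at 20% of the stretch of the path in which the bonds change, and N5-C8 reaches half of its change at 37% of that stretch.

What of the hydrogens? The bonds to watch are those that hold H4 and H7 in place. The computed path shows that along the path N5-C8 changes before C4-H4, and along the path N7-H7 lags behind N5-C8. For the hydrogen on carbon, along the path C4-H4 and H7-H4 change together. As to the overall form of the path, the path runs in two stages through a single transition state, with no minimum between them.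

Where, then, is the top? According to the calculation, the transition state lies at 77% of the stretch of the path in which the bonds change. The climb to it comes out as a barrier of 81.0 kcal/mol in electronic energy above the minimum at the reactant end of the path at B3LYP-D3(BJ)/def2-SVP in the gas phase. On the same geometries the second method gives a barrier of 86.8 kcal/mol in electronic energy above the minimum at the reactant end of the path at ωB97M-V/def2-TZVP//B3LYP-D3(BJ)/def2-SVP in the gas phase.

Beyond the top, what remains is to look at the pair of hydrogens and at their distances from C4 and N7, and at the bond that now ties C8 to N7. At the product end of the stretch, 99% into the stretch of the path in which the bonds change, the electronic energy at B3LYP-D3(BJ)/def2-SVP in the gas phase stands at 49.1 kcal/mol above the minimum at the reactant end of the path; H7-H4 is 0.77 Å long (bond order 0.93), N7-C8 is 1.41 Å long (1.06), C4-H4 is 2.49 Å long (0.01), N5-C8 is 2.62 Å long (0.03), N7-H7 is 2.01 Å long (0.05).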